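Bonds to make and break in `C[S@@:4](=[O:3])[C@:6]1(c2c(F)c(F)c(F)c(F)c2F)CC[CH2:1]1>>C[S:4][OH:3].Fc1c(F)c(F)c([C:6]2=[CH:1]CC2)c(F)c1F`: H1-O3 forms, while H1-C1 and C6-S4 break. The step drawn here, read from left to right, is a sulfoxide syn elimination.

Note to self on the reactant, `C[S@@](=O)C1(c2c(F)c(F)c(F)c(F)c2F)CCC1`: one molecule goes in, a sulfoxide. S4 carries a methyl group, O3 and C6, and the drawing gives S4 a defined configuration. C6 sits in a four-membered carbocycle and bears two substituents outside that ring: S4 and a pentafluorophenyl group, with fluorine on all five aryl carbons other than the one attached to C6. C6 has no hydrogen of its own. C1 is a ring neighbour of C6, a methylene carbon, and H1 is one of its two hydrogens.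

Two molecules come out. H1 passes from C1 to O3, which gives `C[S:4][OH:3]`, methanesulfenic acid: the methyl group on S4, S4 on O3, and O3 on H1. The sulfur-oxygen bond, drawn double in the reactant, is drawn single here, and S4 has no configuration marked in this product. The other product is `Fc1c(F)c(F)c([C:6]2=[CH:1]CC2)c(F)c1F`, a cyclobutene. C1-C6 rises to a double bond, with the pentafluorophenyl group on C6 and one hydrogen on C1.

Each barrier stands above the reactant at its lowest located minimum; one level serves throughout, B3LYP-D3(BJ)/def2-SVP, and the energies are electronic; the structures are the gas-phase ones throughout, and a solvent model is laid on them in single-point calculations. From the gas phase to a conductor-like polarizable continuum model of acetonitrile this step's barrier goes from 23.5 kcal/mol to 25.3 kcal/mol, a shift of +1.8 kcal/mol with the change of medium. Across the 106 steps counted in this class, the shift of the barrier has +2.0 kcal/mol as its median and +0.8 kcal/mol to +3.0 kcal/mol as the span of eight in ten; this step belongs to those counted and lies within that span. Turning to a further step of this class, the barrier in the gas phase plus 2.0 kcal/mol serves as the estimate of the one in the conductor-like model of acetonitrile, in most cases within 1.2 kcal/mol, the farthest that the span runs from its median; no error of a continuum model is in that margin, only the spread of the shift; at 1.2 kcal/mol the margin is over half of the median's 2.0 kcal/mol: the rule says which way the barrier shifts rather than how far. With this step's own numbers the rule reads 23.5 kcal/mol plus 2.0 kcal/mol, or 25.5 kcal/mol, beside 25.3 kcal/mol computed in the conductor-like model of acetonitrile, and that leaves 0.2 kcal/mol, inside the margin; the barrier in the gas phase, left as it is, lies 1.8 kcal/mol from the value computed in the conductor-like model of acetonitrile.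

How often such an estimate holds was counted on some computed cases of the class; for further cases it may hold less often.

With the geometries unchanged, a better level, ωB97M-V/def2-TZVP, gives this step a gas-phase barrier of 38.0 kcal/mol.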